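I read the left side first. In `CC/[CH:4]=[N+:3](/C)[O-:8]`, C4 carries an ethyl group and one hydrogen, and it is double-bonded to N3. N3 carries a methyl group and O8. N3 bears the formal plus charge. O8 bears the formal minus charge and has no further neighbour. That molecule is clear. In `C[C:5]#[C:1]C(F)(F)F`, C5 and C1 are joined by a triple bond. C5 carries a methyl group. C1 carries a trifluoromethyl group. Both ends of that triple bond are carbon atoms, and each holds one substituent. Now the right side: `CC[C@@H:4]1[N:3](C)[O:8][C:1](C(F)(F)F)=[C:5]1C`.

As drawn, from left to right, this step is a 1,3-dipolar cycloaddition of a nitrone to an alkyne.

The drawing tells me what has to change. C4-C5 forms. O8-C1 forms. C4-N3 drops to a single bond. C5-C1 is drawn triple on the left and double on the right. The ethyl group stays on C4, the methyl group stays on N3, and the trifluoromethyl group stays on C1. The drawn product holds a ring of five atoms. I walk round it: C4, N3, O8, C1, C5, and back to C4. So O8 is bonded to the carbon with the trifluoromethyl group, and C4 is bonded to the carbon with the methyl group. C4 is a stereocentre in the product as drawn. That much I can read off. The rest has to come from the calculation.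

The level is B3LYP-D3(BJ)/def2-SVP in the gas phase, the energies are given in electronic energy and a barrier is counted from the complex of the two partners, unless something else is named. The bond orders are of Wiberg's kind, in the IAO basis and the charges are IAO charges.

Where does the transition state lie? 43% of the stretch of the path in which the bonds change lies before the transition state. I stay there with C4-C5 and O8-C1, and once 43% of the stretch of the path in which the bonds change lies behind, the electronic energy at B3LYP-D3(BJ)/def2-SVP in the gas phase has come to 14.8 kcal/mol above the complex of the two partners; C4-C5 measures 2.23 Å (bond order 0.32), O8-C1 measures 2.09 Å (0.31).

How high is the barrier? The climb comes out as a barrier of 14.8 kcal/mol in electronic energy above the complex of the two partners at B3LYP-D3(BJ)/def2-SVP in the gas phase. Beside it stands a barrier of 16.8 kcal/mol in electronic energy above the complex of the two partners at ωB97M-V/def2-TZVP//B3LYP-D3(BJ)/def2-SVP in the gas phase.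

Is this transition state early or late? Early or late is judged here by the bond orders: on average the two forming bonds have come 31% of their way at the transition state (early under 40%, late over 60%), which makes it early; the place on the way, in per cent of the stretch, is a second measure. Along the path the bonds change in one stage.

What do C4-C5 and O8-C1 show further along the path? Once 97% of the stretch of the path in which the bonds change lies behind, the electronic energy at B3LYP-D3(BJ)/def2-SVP in the gas phase has come to 25.1 kcal/mol below the complex of the two partners; C4-C5 measures 1.60 Å (bond order 0.93), O8-C1 measures 1.48 Å (0.95). At 97% of that stretch the path is not yet at its end: the energy there lies 16.6 kcal/mol above the minimum at the product end of the path. The step has a reaction energy that comes to -41.7 kcal/mol in electronic energy between the minima at the two ends of the path at B3LYP-D3(BJ)/def2-SVP in the gas phase.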